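Notes to self on `C1[C@@H]2C[C@H:1]([OH:7])[C@H:8]12>>C1C(C[CH:1]=[O:7])[CH2:8]1`. Bookkeeping of bonds: C8-H7 forms, O7-H7 breaks, C1-C8 breaks. O7-C1, drawn single in the reactant, rises to a double bond in the product. The reactant `[OH:7][C@H:1]1C[C@H]2C[C@H:8]21` is a bicyclic alcohol: a four-membered ring that shares one edge with a three-membered ring. C1 carries the hydroxyl group, and C8 is the ring-fusion carbon next to it. Cutting C1-C8 opens the four-membered ring and leaves the three-membered ring intact, so the product `[O:7]=[CH:1]CC1C[CH2:8]1` is an aldehyde whose methylene group links the carbonyl carbon to a cyclopropyl ring. H7 belongs to O7 in the reactant and to C8 in the product.

The reacting atoms C1, O7, H7 and C8 form a ring of four atoms at the saddle point. Questions to keep in mind: how stretched is each bond there, how far has each come, and where does the charge sit?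

The data set of Grambow, Pattanaik and Green gives the saddle point and the energies at B97-D3/def2-mSVP: electronic energies with zero-point energy in the gas phase, each side as the set optimised it. Ours, at B3LYP-D3(BJ)/def2-SVP on the set's geometries, are the bond orders (Wiberg, IAO basis), the IAO charges and any energy named at that level. The set checked that the motion of the imaginary mode fits the bonds that change, and it reports no path followed down from the saddle point.

For reference, the reactant has an O7-H7 distance of 0.98 Å in the reactant and a C1-C8 distance of 1.53 Å. The optimised saddle point shows 1.37 Å for C8-H7 and 1.32 Å for O7-H7 and 1.83 Å for C1-C8 at the transition state. The new bond has a C8-H7 distance of 1.09 Å in the product.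

How far has each bond come? In bond-order terms, C8-H7 has made 39% of its change in bond order at the transition state, and C1-C8 has made 43% of its change in bond order. On these two bonds at C8: at the transition state, C1-C8 and C8-H7 are about equally far along. For the hydroxyl bond, O7-H7 has made 63% of its change in bond order at the transition state. What about the carbonyl? The calculation finds O7-C1 with a bond order of 1.18. Overall, on average the three forming and breaking bonds stand at 49% of their change in bond order, and the saddle point is central.

Where does the charge sit on the carbon that takes up H7? C8 carries a charge of -0.16 e on C8 in the reactant and a charge of -0.36 e on C8 at the transition state. The oxygen has a charge of -0.52 e on O7 in the reactant and a charge of -0.64 e on O7 at the transition state. H7 itself shows a charge of 0.33 e on H7 in the reactant and a charge of 0.34 e on H7 at the transition state.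

Now the energies. How high is the climb? Computed for this four-atom ring is a barrier of 59.5 kcal/mol above the reactant. The comparison of the two sides gives a reaction energy that comes to -22.1 kcal/mol. For the way back there is a reverse barrier above the product that comes to 81.6 kcal/mol.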